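Look first at which groups sit on the ring in `C[c:3]1[n:9][n:7][n:8](-c2ccccc2C2CC2)[n:1]1>>C[C:3]#[N+:1][N-:8]c1ccccc1C1CC1.[N:9]#[N:7]`: a methyl group on C3, and on N8 a phenyl ring with a cyclopropyl group at the ortho position. The step drawn here, read from left to right, is a loss of dinitrogen from a 2-substituted tetrazole to a nitrile imine. Which bonds have to go? Two bonds break, C3-N9 and N8-N7. The atoms N9 and N7 leave as dinitrogen, `N#N`, and C3, N1 and N8 remain as the chain of `CC#[N+][N-]c1ccccc1C1CC1`.

How high would you put the barrier from that alone? The forecaster reasoned that the barrier would be set by losing the aromatic ring and by stretching two bonds before dinitrogen could pay anything back. The forecaster expected the groups on the ring to have only a modest effect. The forecaster argued that a high-energy nitrile imine and a lost aromatic ring would outweigh the stable dinitrogen, and that the step should run uphill on electronic energy.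

Before any number, fix the setting, unless another is named: electronic energy, ωB97M-V/def2-TZVP//B3LYP-D3(BJ)/def2-SVP, the gas phase, with a barrier measured from the reactant at its lowest located minimum. The calculation finds a barrier that comes to 45.7 kcal/mol above the reactant at its lowest located minimum, in electronic energy at ωB97M-V/def2-TZVP//B3LYP-D3(BJ)/def2-SVP in the gas phase. The blind forecast of 39.0 kcal/mol for the barrier in electronic energy above the reactant at its lowest located minimum at ωB97M-V/def2-TZVP//B3LYP-D3(BJ)/def2-SVP in the gas phase came out 6.7 kcal/mol too low.

What happens when you go beyond the bare electronic energy? First on the ladder comes a barrier that comes to 42.1 kcal/mol above the reactant at its lowest located minimum, in electronic energy with zero-point energy at ωB97M-V/def2-TZVP//B3LYP-D3(BJ)/def2-SVP in the gas phase. Then you reach a barrier that comes to 42.8 kcal/mol above the reactant at its lowest located minimum, in enthalpy at ωB97M-V/def2-TZVP//B3LYP-D3(BJ)/def2-SVP in the gas phase. After that you meet a barrier that comes to 41.1 kcal/mol above the reactant at its lowest located minimum, in free energy (harmonic, 1 atm) at ωB97M-V/def2-TZVP//B3LYP-D3(BJ)/def2-SVP in the gas phase. Change the standard state and you see a barrier that comes to 41.1 kcal/mol above the reactant at its lowest located minimum, in free energy (harmonic, 1 M) at ωB97M-V/def2-TZVP//B3LYP-D3(BJ)/def2-SVP in the gas phase. The treatment of low modes after Grimme places each vibration's entropy between that of a harmonic oscillator and that of a free rotor, closer to the rotor the softer the vibration, and leaves zero-point energy and enthalpy harmonic. With it you arrive at a barrier that comes to 41.4 kcal/mol above the reactant at its lowest located minimum, in free energy (low modes after Grimme, 1 atm) at ωB97M-V/def2-TZVP//B3LYP-D3(BJ)/def2-SVP in the gas phase. Change the standard state once again and you see a barrier that comes to 41.4 kcal/mol above the reactant at its lowest located minimum, in free energy (low modes after Grimme, 1 M) at ωB97M-V/def2-TZVP//B3LYP-D3(BJ)/def2-SVP in the gas phase.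

Now what if you swap the method and keep the structures? Here with the saddle point and the minima on both sides kept as optimised at B3LYP-D3(BJ)/def2-SVP, the barrier in electronic energy above the reactant at its lowest located minimum in the gas phase comes to 36.9 kcal/mol at B3LYP-D3(BJ)/def2-SVP, 36.0 kcal/mol at B3LYP/6-31G(d), 43.3 kcal/mol at PBE0-D3(BJ)/def2-TZVP, 45.6 kcal/mol at ωB97X-D/def2-TZVP and 45.7 kcal/mol at ωB97M-V/def2-TZVP. Taking each against the geometry's own level, from B3LYP-D3(BJ)/def2-SVP to B3LYP/6-31G(d)//B3LYP-D3(BJ)/def2-SVP the barrier, counted from the reactant at its lowest located minimum, moves by 0.9 kcal/mol: the two values count as about the same; both barriers are in electronic energy in the gas phase. Next, from B3LYP-D3(BJ)/def2-SVP to PBE0-D3(BJ)/def2-TZVP//B3LYP-D3(BJ)/def2-SVP the barrier, counted from the reactant at its lowest located minimum, rises by 6.4 kcal/mol; both barriers are in electronic energy in the gas phase. Finally, from B3LYP-D3(BJ)/def2-SVP to ωB97X-D/def2-TZVP//B3LYP-D3(BJ)/def2-SVP the barrier, counted from the reactant at its lowest located minimum, rises by 8.7 kcal/mol; both barriers are in electronic energy in the gas phase.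

And what does a continuum around the molecule do? The barrier, counted from the reactant at its lowest located minimum, rises by 1.1 kcal/mol on the way from the gas phase into a conductor-like polarizable continuum model of acetonitrile, at B3LYP-D3(BJ)/def2-SVP, in electronic energy. Switching the model, the barrier, counted from the reactant at its lowest located minimum, rises by 1.7 kcal/mol on the way from the gas phase into the SMD (solvation model based on density) continuum model of acetonitrile, at B3LYP-D3(BJ)/def2-SVP, in electronic energy. Turning to the second solvent, the barrier, counted from the reactant at its lowest located minimum, moves by 0.7 kcal/mol on the way from the gas phase into a conductor-like polarizable continuum model of toluene, at B3LYP-D3(BJ)/def2-SVP, in electronic energy: the two values count as about the same. Switching the model again, the barrier, counted from the reactant at its lowest located minimum, rises by 1.4 kcal/mol on the way from the gas phase into the SMD (solvation model based on density) continuum model of toluene, at B3LYP-D3(BJ)/def2-SVP, in electronic energy.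

Where does the step lead? The path shows a reaction energy that comes to 18.4 kcal/mol between the minima at the two ends of the path, in electronic energy at ωB97M-V/def2-TZVP//B3LYP-D3(BJ)/def2-SVP in the gas phase. The geometry's own method shows a reaction energy that comes to 15.6 kcal/mol between the minima at the two ends of the path, in electronic energy at B3LYP-D3(BJ)/def2-SVP in the gas phase. The fragments show a reaction energy that comes to 22.0 kcal/mol between the separate, relaxed molecules of the two sides, in electronic energy at ωB97M-V/def2-TZVP//B3LYP-D3(BJ)/def2-SVP in the gas phase. The blind forecast of 13.0 kcal/mol for the reaction energy in electronic energy between the separate, relaxed molecules of the two sides at ωB97M-V/def2-TZVP//B3LYP-D3(BJ)/def2-SVP in the gas phase came out 9.0 kcal/mol too low.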